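`COC[N:1]=[N+:9]=[N-:6].C/[CH:7]=[CH:2]/CO`

Let us start with what sits around the reacting atoms. N1 of the azide carries a methoxymethyl group, while the alkene carries a methyl group on C7 and a hydroxymethyl group on C2. We write the step on the board: `COC[N:1]=[N+:9]=[N-:6].C/[CH:7]=[CH:2]/CO>>COC[N:1]1[N:9]=[N:6][C@@H:7](C)[C@@H:2]1CO`. Two bonds form, N1-C2 and N6-C7, and the ring in the product has five atoms. The step drawn here, read from left to right, is a 1,3-dipolar cycloaddition of an azide to an alkene.

Before any numbers, the forecaster reasoned that neither group on the alkene conjugated with the double bond or strongly withdrew electron density. The forecaster judged the alkene an ordinary internal olefin, and it reasoned that its frontier orbitals were poorly matched to the azide. The forecaster assumed that the methoxymethyl group on N1 would do little to the barrier. The forecaster expected a barrier typical of azide additions to simple alkenes. For the reaction energy, the forecaster reasoned that two pi bonds were traded for two new sigma bonds between carbon and nitrogen. It expected a clearly negative value, downhill but not dramatically so.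

Now we fix our terms: the level is ωB97M-V/def2-TZVP//B3LYP-D3(BJ)/def2-SVP in the gas phase, the energies are given in electronic energy and a barrier is counted from the separated molecules, unless something else is named. The calculation finds a 16.5 kcal/mol barrier at ωB97M-V/def2-TZVP//B3LYP-D3(BJ)/def2-SVP in the gas phase, in electronic energy, above the separated molecules. The blind forecast of 22.0 kcal/mol for the barrier in electronic energy above the separated molecules at ωB97M-V/def2-TZVP//B3LYP-D3(BJ)/def2-SVP in the gas phase lies 5.5 kcal/mol over the calculated value.

Let us walk along the kinds of energy. With the zero-point term we arrive at an 18.0 kcal/mol barrier at ωB97M-V/def2-TZVP//B3LYP-D3(BJ)/def2-SVP in the gas phase, in electronic energy with zero-point energy, above the separated molecules. Enthalpy comes next, with a 17.2 kcal/mol barrier at ωB97M-V/def2-TZVP//B3LYP-D3(BJ)/def2-SVP in the gas phase, in enthalpy, above the separated molecules. The free energy of activation is the free-energy gap between the saddle point and the starting point, the quantity that enters the rate constant of a step. On that footing the climb is a 31.4 kcal/mol barrier at ωB97M-V/def2-TZVP//B3LYP-D3(BJ)/def2-SVP in the gas phase, in free energy (harmonic, 1 atm), above the separated molecules. Treating the low modes after Grimme, we reach a 31.8 kcal/mol barrier at ωB97M-V/def2-TZVP//B3LYP-D3(BJ)/def2-SVP in the gas phase, in free energy (low modes after Grimme, 1 atm), above the separated molecules. A change of standard state brings a 29.9 kcal/mol barrier at ωB97M-V/def2-TZVP//B3LYP-D3(BJ)/def2-SVP in the gas phase, in free energy (low modes after Grimme, 1 M), above the separated molecules. The harmonic treatment in that state stands at a 29.5 kcal/mol barrier at ωB97M-V/def2-TZVP//B3LYP-D3(BJ)/def2-SVP in the gas phase, in free energy (harmonic, 1 M), above the separated molecules.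

Now the zero of the count. The two partners also form a complex, and that minimum is a starting point of its own. From there we have a 22.3 kcal/mol barrier at ωB97M-V/def2-TZVP//B3LYP-D3(BJ)/def2-SVP in the gas phase, in electronic energy, above the complex of the two partners. In free energy with the Grimme treatment, the same saddle point stands at a 24.4 kcal/mol barrier at ωB97M-V/def2-TZVP//B3LYP-D3(BJ)/def2-SVP in the gas phase, in free energy (low modes after Grimme, 1 atm), above the complex of the two partners. Counted from the complex of the two partners the barrier in electronic energy at B3LYP-D3(BJ)/def2-SVP in the gas phase is 9.1 kcal/mol higher than counted from the separated molecules. Keep basis-set superposition in mind: with a double-zeta basis, partners that sit close use each other's basis functions, so the complex and the saddle point both come out a few kcal/mol too low relative to the separated molecules.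

Where does the step lead? We write down a -37.7 kcal/mol reaction energy at ωB97M-V/def2-TZVP//B3LYP-D3(BJ)/def2-SVP in the gas phase, in electronic energy, between the separate, relaxed molecules of the two sides. The blind forecast of -26.0 kcal/mol for the reaction energy in electronic energy between the separate, relaxed molecules of the two sides at ωB97M-V/def2-TZVP//B3LYP-D3(BJ)/def2-SVP in the gas phase lies 11.7 kcal/mol over the calculated value. We add a -28.1 kcal/mol reaction energy at B3LYP-D3(BJ)/def2-SVP in the gas phase, in electronic energy, between the minima at the two ends of the path. We finish with a -31.9 kcal/mol reaction energy at ωB97M-V/def2-TZVP//B3LYP-D3(BJ)/def2-SVP in the gas phase, in electronic energy, between the minima at the two ends of the path.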